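Question: what does the transition state of the step `COC(=O)[C:6]#[N+:9][N-:3]C.CC[C:8](C)=[CH2:1]>>CC[C@:8]1(C)[N:3](C)[N:9]=[C:6](C(=O)OC)[CH2:1]1` look like, and how high does it lie?

On the left, C6 carries the ester group and is drawn with a triple bond to N9. N9 bears the formal positive charge and is joined to N3, which carries a methyl group and the formal negative charge. In the other reactant, C1 is a methylene end, and C8, at the other end of the double bond, bears a methyl and an ethyl group. Partner A is `C[N-:3][N+:9]#[C:6]C(=O)OC`, which bears N3, C6 and N9, and partner B is `[CH2:1]=[C:8](C)CC`, which bears C1 and C8. The step drawn here, read from left to right, is a 1,3-dipolar cycloaddition of a nitrile imine to an alkene.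

Two bonds must form, C6-C1 and N3-C8, and they close the five-membered ring of the product `CC[C@@:8]1(C)[CH2:1][C:6](C(=O)OC)=[N:9][N:3]1C`. C1-C8 drops to a single bond. In the ring the ester group remains on C6 and the methyl group on N3, and N9 is drawn with a double bond to C6.

The forecaster reasoned that the larger donor coefficient of partner B should sit on the unsubstituted C1 and that C6 should be the better matched terminus. One would expect N3 to have the harder approach to the doubly substituted C8, so that bond should lag. The forecaster concluded that C6-C1 should be further along at the transition state and that N3-C8 should still be long there. The forecaster thought that the ester group should activate partner A, but that partner B would offer no strong polarisation and that the quaternary centre forming at C8 should add to the cost of the approach.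

Now the saddle point itself. By bond order is meant the Wiberg bond order in the IAO basis, by charge the IAO charge, at B3LYP-D3(BJ)/def2-SVP. The optimised structure, with a single imaginary frequency of 272i cm-1, has C6-C1 at 2.30 Å and N3-C8 at 2.60 Å at the transition state. The forecast of 2.15 Å for C6-C1 is 0.15 Å shorter than the calculated value and counts as a hit. On the nitrogen side of the ring, the forecast of 2.50 Å for N3-C8 is 0.10 Å shorter than the calculated value and counts as a hit.

How far have the bonds come? The calculation has C6-C1 with a bond order of 0.24 and N3-C8 with a bond order of 0.13. The double bond of partner B shows C1-C8 with a bond order of 1.69. Next, the two forming bonds have made 19% of their change in bond order on average, and this is an early transition state. Along the path N3-C8 lags behind C6-C1, and along the path the bonds change in one stage. For the sequence of the two forming bonds, the blind forecast that C6-C1 would be further along than N3-C8 at the transition state has the numbers leaning in its favour: they put C6-C1 ahead, though not by enough on every measure for a firm call.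

Which partner gives electrons on the way there? Partner B has given up 0.05 e of charge at the transition state, and partner A has taken up 0.05 e of charge at the transition state. Across the two partners, the gap from the HOMO of partner A to the LUMO of partner B at B3LYP-D3(BJ)/def2-SVP, 7.0 eV, is larger than the gap from the HOMO of partner B to the LUMO of partner A at B3LYP-D3(BJ)/def2-SVP, 5.5 eV.

That leaves the height and the end of the step. Unless something else is named, an energy here is an electronic energy at ωB97M-V/def2-TZVP on geometries from B3LYP-D3(BJ)/def2-SVP in the gas phase and a barrier is counted from the separated molecules. The calculation gives a 7.6 kcal/mol barrier at ωB97M-V/def2-TZVP//B3LYP-D3(BJ)/def2-SVP in the gas phase, in electronic energy, above the separated molecules. The blind forecast of 12.0 kcal/mol for the barrier in electronic energy above the separated molecules at ωB97M-V/def2-TZVP//B3LYP-D3(BJ)/def2-SVP in the gas phase lies 4.4 kcal/mol over the calculated value. The product side of the step comes to a -72.6 kcal/mol reaction energy at ωB97M-V/def2-TZVP//B3LYP-D3(BJ)/def2-SVP in the gas phase, in electronic energy, between the separate, relaxed molecules of the two sides.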